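`CC[CH:5]=[N+:8]=[N-:7].C[C:1]([N+](=O)[O-])=[CH2:9]`

C5, the carbon that carries the nitrogen pair in `CC[CH:5]=[N+:8]=[N-:7]`, bears an ethyl group and one hydrogen. This molecule is diazopropane: C5 is double-bonded to N8, N8 is double-bonded to N7, and as drawn N8 has a formal positive charge and N7 a formal negative charge. The partner, `C[C:1]([N+](=O)[O-])=[CH2:9]`, is nitropropene. Its double bond joins C1 and C9. C1 bears a methyl group and a nitro group, so it has no hydrogen; C9 is a methylene end with two hydrogens and no other substituent. The ethyl group thus stands directly on one reacting carbon of the pair C5 and C9's partner molecule aside, and the methyl and nitro groups stand directly on C1.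

The reaction joins the two molecules at both ends of the three-atom unit C5, N8, N7. C5-C9 forms, linking the ethyl-bearing carbon to the methylene end, and N7-C1 forms, linking the terminal nitrogen to the carbon that bears the methyl and nitro groups. In the same step C5-N8 drops to a single bond and C9-C1 drops to a single bond.

The product, `CC[C@@H:5]1[CH2:9][C@@:1](C)([N+](=O)[O-])[N:7]=[N:8]1`, is a five-membered ring that runs C5, N8, N7, C1, C9 and back to C5, with N8 and N7 joined by a double bond as drawn and their formal charges gone. The ethyl group and the hydrogen stay on C5, now a ring carbon bonded to N8 and C9. The methyl and nitro groups stay on C1, now a ring carbon bonded to N7 and C9. C9 is the ring's methylene carbon, placed between C5 and C1. C5 and C1 are both drawn with a defined configuration, and the whole change reads `CC[CH:5]=[N+:8]=[N-:7].C[C:1]([N+](=O)[O-])=[CH2:9]>>CC[C@H:5]1[N:8]=[N:7][C@:1](C)([N+](=O)[O-])[CH2:9]1`.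

For this reaction's class there is a card, counted over 55 reactions that we computed ourselves; as drawn, each is a 1,3-dipolar cycloaddition of a diazo compound to an alkene, and each has a path that joins its two ends; all of them are computed here along the path that bonds the substituted carbon of the alkene to the nitrogen end of the dipole, pair a diazo compound with a 1,1-disubstituted alkene, and vary in the group on the diazo carbon and in the second group on the carbon that bears a methyl group. At ωB97M-V/def2-TZVP//B3LYP-D3(BJ)/def2-SVP in the gas phase, all energies are electronic; a barrier counts from the separated molecules. Eight of ten barriers of the card lie between 11.4 kcal/mol and 22.4 kcal/mol; the median is 16.9 kcal/mol. How far such an estimate carries, the members show: left out in turn and given the median of the others, they are missed by 3.8 kcal/mol on the mean; for 31% of them the estimate lies within two kcal/mol. Left out in its turn, this reaction is given 16.9 kcal/mol. The calculation gives a barrier of 6.3 kcal/mol. This barrier lies under the lower end of the span in which eight of ten of the card's barriers lie. The estimate is 10.6 kcal/mol too high; this miss is larger than the card's mean error, 3.8 kcal/mol. At the saddle point, for C5-C9 eight of ten of the card's reactions have 2.11 Å to 2.24 Å, the card estimates 2.20 Å, and the calculation gives 2.17 Å; for N7-C1 eight of ten of the card's reactions have 2.21 Å to 2.47 Å, the card estimates 2.32 Å, and the calculation gives 2.48 Å. The saddle point is early, judged by how far the bond changes have come.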